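Methyl member: `C[C:1]#[N+:7][CH2-:8].CC[C:9](C(F)F)=[O:6]>>CC[C@:9]1(C(F)F)[C:1](C)=[N:7][CH2:8][O:6]1`

Hydrogen member: `[CH:1]#[N+:7][CH2-:8].CC[C:9](C(F)F)=[O:6]>>CC[C@:9]1(C(F)F)[CH:1]=[N:7][CH2:8][O:6]1`

The pair shown is made of two reactions of a single class: from left to right as drawn, a 1,3-dipolar cycloaddition of a nitrile ylide to a carbonyl group each time.

The single change between the two: the methyl member carries a methyl group on C1, and the hydrogen member carries a hydrogen atom there. On the left-hand side of each reaction stand two separate molecules. One is the nitrile ylide, a chain of C1, N7 and C8, with a triple bond from C1 to N7, a formal positive charge on N7 and a formal negative charge on the methylene end C8. The other is the carbonyl partner: C9 double-bonded to O6, with an ethyl group and a difluoromethyl group on C9. The right-hand side of each reaction is one neutral molecule with a five-membered ring. Two bonds form, the same two in both members: C1-C9 and C8-O6. The ring runs C9, C1, N7, C8, O6. No bond breaks as drawn. C9-O6 drops to a single bond. The triple bond from C1 to N7 is a double bond on the right, and the formal charges on N7 and C8 are gone. The changed group sits directly on C1, an atom whose bonds change, on both sides: on the end carbon of the ylide at left, on the ring carbon double-bonded to N7 at right.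

Lower means further towards the negative; at 1.0 kcal/mol or less apart, two reaction energies are too close to call; the level B3LYP-D3(BJ)/def2-SVP and electronic energy are common to the four reaction energies; in the solvent model no structure is relaxed again: reactants and products stand as optimised in the gas phase; for both members the reaction energy is taken between the separate, relaxed molecules of the two sides, right-hand side less left-hand side.

Taken in the gas phase, the reaction energy is -60.5 kcal/mol in the methyl member's case and -56.2 kcal/mol in the hydrogen member's; the two differ by 4.3 kcal/mol, with the methyl member the lower.

For the reaction energy in a conductor-like polarizable continuum model of acetonitrile the calculation returns -59.1 kcal/mol for the methyl member and -54.6 kcal/mol for the hydrogen member; the methyl member's reaction energy is the lower of the two, by 4.5 kcal/mol.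

The difference, the hydrogen member's reaction energy less the methyl member's, is what a formal exchange would cost or give: the hydrogen member's reaction forwards together with the methyl member's backwards.

Putting the conductor-like model of acetonitrile in place of the gas phase shifts the methyl member's reaction energy by +1.4 kcal/mol and the hydrogen member's by +1.6 kcal/mol: the difference goes from +4.3 kcal/mol to +4.5 kcal/mol, a change of 0.2 kcal/mol.

From 33 reactions of this class 35 pairs were formed and counted: the median shift of a reaction energy is 2.2 kcal/mol in size, the median change of a difference 0.3 kcal/mol; eight in ten differences change by 0.6 kcal/mol or less; of 25 pairs with a lower member in the gas phase, that member is still the lower in the conductor-like model of acetonitrile in 23, the other one in none, and the call is too close in 2; this pair was itself counted.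

Looking ahead to the next pair of this class, the difference in the gas phase serves as the estimate in the conductor-like model of acetonitrile, to within 0.6 kcal/mol eight times out of ten; the ranking is kept in 23 of 25 ranked pairs; single reaction energies are shifted at least twice as much, 2.2 kcal/mol against 0.3 kcal/mol in the median; the counts compare one setting with the other and give no verdict on the continuum model.

In this pair the difference changes by 0.2 kcal/mol, within the rule's 0.6 kcal/mol; and the methyl member keeps the lower reaction energy from the gas phase to the conductor-like model of acetonitrile.

How often such an estimate holds was counted on some computed cases of the class; for further cases it may hold less often.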